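`C[Se@@:1](=[O:3])[CH2:9]/[CH:5]=[CH:2]/c1ccco1>>C[Se:1][O:3][C@H:2](c1ccco1)[CH:5]=[CH2:9]`

`C[Se@@:1](=[O:3])[CH2:9]/[CH:5]=[CH:2]/c1ccccc1Cl>>C[Se:1][O:3][C@H:2](c1ccccc1Cl)[CH:5]=[CH2:9]`

Read from left to right, both reactions drawn here are of one class: each is a [2,3]-sigmatropic rearrangement of an allylic sulfoxide or selenoxide (the Mislow-Evans type).

One swap separates the two drawings: the 2-furyl member carries a furan ring, attached through the carbon next to the ring oxygen, and the 2-chlorophenyl member carries a benzene ring with chlorine on the carbon beside the point of attachment. Everything else is shared, so one account covers both. Each reactant is an allylic selenoxide. Se1 holds a methyl group, the oxygen O3 and the methylene carbon C9. From C9 the chain runs on to C5, and C5 is double-bonded to C2, with the ring on C2 trans to C9 as drawn. The swapped ring sits directly on C2, an atom that gains a bond.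

In both reactions C2-O3 forms and C9-Se1 breaks. Se1-O3 drops to a single bond, C2-C5 drops to a single bond, and C5-C9 rises to a double bond. Se1, O3, C2, C5 and C9 are the five atoms of the ring at the transition state. Each product is a selenenate ester: the methyl group stays on Se1, Se1 is bound to O3, and O3 is bound to C2, which now holds the ring, a hydrogen and a vinyl group made of C5 and C9.

A barrier means, for both members, the height above the reactant at its lowest located minimum; both kinds of energy are computed on one set of geometries, optimised at B3LYP-D3(BJ)/def2-SVP, with the harmonic frequencies from there; the barriers are given at B3LYP-D3(BJ)/def2-SVP, in the gas phase, all of them; at 1.0 kcal/mol or less a gap counts as too close to call; a free energy here means 298.15 K and an ideal gas at 1 atm for every molecule.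

In electronic energy one finds a barrier of 10.8 kcal/mol for the 2-furyl member and of 8.1 kcal/mol for the 2-chlorophenyl member; the 2-chlorophenyl member's is the lower by 2.7 kcal/mol.

The barriers in free energy are 10.4 kcal/mol for the 2-furyl member and 7.7 kcal/mol for the 2-chlorophenyl member, a gap of 2.7 kcal/mol with the 2-chlorophenyl member as the lower.

Between electronic energy and free energy the two barriers move by -0.4 kcal/mol (the 2-furyl member) and -0.4 kcal/mol (the 2-chlorophenyl member): taken as the 2-chlorophenyl member's barrier less the 2-furyl member's, the gap is -2.7 kcal/mol before the change and after, the same to the tenth.

For the 156 pairs counted in this class, which 125 reactions make up, a gap moves by 0.4 kcal/mol in the median where a barrier moves by 0.3 kcal/mol (sizes alone), and by 0.9 kcal/mol or less in eight pairs of ten; where the gap is called in electronic energy, in 86 pairs, the order holds in free energy in 76, turns in none and is too close to call in 10; this pair is among those counted.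

Should a further pair of this class come up, the gap in free energy is estimated as the gap in electronic energy, plus or minus 0.9 kcal/mol in eight cases of ten; a barrier's own median move, 0.3 kcal/mol, does not exceed a gap's 0.4 kcal/mol; these numbers are on the change of the kind of energy alone, not on how true the harmonic treatment is.

The gap of this pair moves by 0.0 kcal/mol, which lies within the 0.9 kcal/mol that covers eight cases of ten; the order of the two holds, with the 2-chlorophenyl member the lower in electronic energy as in free energy.

How often such an estimate holds was counted on some computed cases of the class; for further cases it may hold less often.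

With the geometries unchanged, a better level, ωB97M-V/def2-TZVP, gives electronic barriers of 19.3 kcal/mol for the 2-furyl member and 17.2 kcal/mol for the 2-chlorophenyl member.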